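`O=c1o[c:7](C(F)(F)F)[cH:6][cH:5][cH:1]1.OC[C:8]#[CH:3]>>O=C1O[C@:7]2(C(F)(F)F)[CH:6]=[CH:5][C@H:1]1[C:8](CO)=[CH:3]2`

`C[c:7]1oc(=O)[cH:1][cH:5][cH:6]1.OC[C:8]#[CH:3]>>C[C@@:7]12OC(=O)[C@@H:1]([CH:5]=[CH:6]1)[C:8](CO)=[CH:3]2`

The two reactions shown share their class: either one, taken from left to right as drawn, is a Diels-Alder reaction of a 2-pyrone with an alkyne.

One swap separates the two: the trifluoromethyl member has a trifluoromethyl group on C7 of the pyrone, the methyl member a methyl group there. Left-hand side of each reaction: two molecules. One is the pyrone, a six-membered ring of C1, C5, C6, C7, a ring oxygen and a carbonyl carbon. The other is the alkyne, with a hydroxymethyl group on C8 and a hydrogen on C3. Right-hand side: one bridged bicyclic molecule. Same bond changes in both members. New bonds: C1-C8 and C7-C3. No bond is gone outright. Four bonds change order as drawn: C1-C5 drops to a single bond, C6-C7 drops to a single bond, C5-C6 rises to a double bond, and C8-C3 goes from triple to double. The ring oxygen and the carbonyl carbon now bridge C7 and C1. Where the swapped group sits: on the left-hand side, directly on C7, an atom that takes a new bond, next to the ring oxygen and C6. On the right-hand side it is on C7 again, now a bridgehead joined to C3, C6 and the ring oxygen.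

Only the level changes; the reaction energies stay electronic and in the gas phase; the four numbers rest on the structures optimised at B3LYP-D3(BJ)/def2-SVP; lower means more negative or less positive, and a lower member is named only where the two differ by more than 1.0 kcal/mol; for both members the reaction energy is taken between the separate, relaxed molecules of the two sides, right-hand side less left-hand side.

At B3LYP-D3(BJ)/def2-SVP the trifluoromethyl member shows a reaction energy of -41.9 kcal/mol, the methyl member one of -37.6 kcal/mol: the trifluoromethyl member is lower in reaction energy by 4.3 kcal/mol.

At ωB97M-V/def2-TZVP the reaction energy of the trifluoromethyl member is -43.9 kcal/mol and that of the methyl member -39.6 kcal/mol, so that the trifluoromethyl member lies 4.3 kcal/mol lower.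

On paper, the methyl member's reaction forwards and the trifluoromethyl member's backwards add up to an exchange, whose energy is the methyl member's reaction energy less the trifluoromethyl member's.

From B3LYP-D3(BJ)/def2-SVP to ωB97M-V/def2-TZVP, -2.0 kcal/mol is the shift of the trifluoromethyl member's reaction energy and -2.0 kcal/mol that of the methyl member's: the difference stays at +4.3 kcal/mol, the same to the tenth.

Within the class (533 counted pairs from 315 reactions), signs aside, the median is 1.9 kcal/mol for a reaction energy's shift and 0.4 kcal/mol for a difference's change, and 0.9 kcal/mol bounds the change in eight pairs out of ten; of 414 pairs with a lower member at B3LYP-D3(BJ)/def2-SVP, that member is still the lower at ωB97M-V/def2-TZVP in 391, the other one in none, and the call is too close in 23; that count includes this pair.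

If the pair is a new one of this class, take the difference at ωB97M-V/def2-TZVP to be its value at B3LYP-D3(BJ)/def2-SVP: within 0.9 kcal/mol of that value eight times out of ten; the ranking is kept in 391 of 414 ranked pairs; one reaction energy alone shifts by 1.9 kcal/mol in the median, at least double the 0.4 kcal/mol of a difference; whether either level is right in itself, these counts do not say.

The rule holds exactly here: the difference is the same to the tenth at both settings; at B3LYP-D3(BJ)/def2-SVP as at ωB97M-V/def2-TZVP, the lower reaction energy belongs to the trifluoromethyl member.

How often such an estimate holds was counted on some computed cases of the class; for further cases it may hold less often.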